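`O=[C:3]([CH:7]=[N+:8]=[N-:5])[CH2:1]C1OCCO1>>[N:5]#[N:8].O=[C:3]=[CH:7][CH2:1]C1OCCO1`

`Cl[CH2:1][C:3]([CH:7]=[N+:8]=[N-:5])=[O:4]>>[N:5]#[N:8].Cl[CH2:1][CH:7]=[C:3]=[O:4]`

Each of the two reactions drawn here, read from left to right, is a Wolff rearrangement.

What stays the same in the 1,3-dioxolan-2-yl member and the chloro member is the working end of the molecule, a diazo ketone. The carbonyl carbon C3 is bonded to the methylene carbon C1 on one side and to the diazo carbon C7 on the other. C7 carries one hydrogen and the nitrogen pair N8 and N5, with N8 as the atom bonded to it. In both members C1-C7 forms, while C1-C3 and C7-N8 break. C3-C7 rises to a double bond, and N5-N8 to a triple bond. The one group that differs stands on C1, the atom that gains one bond and loses another. The chloro member has a chlorine atom there. The 1,3-dioxolan-2-yl member has a ring there instead. That ring has five members, two oxygens and three carbons, and it is attached through the carbon between the two oxygens. N8 and N5 leave as a molecule of nitrogen gas. The other product is a ketene, in which C3 is doubly bonded to its oxygen and to C7, and C1 still carries its member's group.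

Gaps of 1.0 kcal/mol or less are left uncalled; the two barriers have the same kind of zero: the reactant at its lowest located minimum; the energies at both levels rest on the geometries optimised at B3LYP-D3(BJ)/def2-SVP; the kind of energy and the medium stay the same throughout: electronic energy, in the gas phase.

The 1,3-dioxolan-2-yl member comes to a barrier of 44.4 kcal/mol at B3LYP-D3(BJ)/def2-SVP, the chloro member to one of 49.0 kcal/mol: the two lie 4.6 kcal/mol apart, and the 1,3-dioxolan-2-yl member has the lower barrier.

At B3LYP-D3(BJ)/def2-TZVP the barrier is 38.0 kcal/mol for the 1,3-dioxolan-2-yl member and 42.6 kcal/mol for the chloro member, a gap of 4.6 kcal/mol with the 1,3-dioxolan-2-yl member as the lower.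

From B3LYP-D3(BJ)/def2-SVP to B3LYP-D3(BJ)/def2-TZVP the 1,3-dioxolan-2-yl member's barrier moves by -6.4 kcal/mol and the chloro member's by -6.4 kcal/mol: taken as the chloro member's barrier less the 1,3-dioxolan-2-yl member's, the gap is +4.6 kcal/mol before the change and after, the same to the tenth.

With 135 pairs of 108 reactions of this class counted, the same change of level moves a barrier by 5.9 kcal/mol in the median and a pair's gap by 0.6 kcal/mol, sizes without sign; eight of ten gaps move by 1.1 kcal/mol or less; counted over the 64 pairs whose gap is called at B3LYP-D3(BJ)/def2-SVP: the same order at B3LYP-D3(BJ)/def2-TZVP in 52, the other order in none, too close to call in 12; the count takes in this pair too.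

When a further pair of the class is taken up, take the gap at B3LYP-D3(BJ)/def2-SVP as the estimate of the gap at B3LYP-D3(BJ)/def2-TZVP, usually to within 1.1 kcal/mol; a single barrier is another matter: its median move, 5.9 kcal/mol, is at least twice the gap's, 0.6 kcal/mol; these numbers are on the change of level alone, not on how true either level is.

This pair's own move of the gap, 0.0 kcal/mol, lies within the 1.1 kcal/mol that covers eight cases of ten; the 1,3-dioxolan-2-yl member has the lower barrier at B3LYP-D3(BJ)/def2-SVP and at B3LYP-D3(BJ)/def2-TZVP alike: the order holds.

How often such an estimate holds was counted on some computed cases of the class; for further cases it may hold less often.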